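Let us stand at the board and read the groups off the drawing: `CC(=O)OC[C:1](=O)[O:6]/[CH:7]=[CH:4]\[CH:2]=[N:8]\C>>CC(=O)OC[C:1](=O)[N:8](C)/[CH:2]=[CH:4]\[CH:7]=[O:6]`. C1 is a carbonyl carbon, and it carries O6 and a methylene that bears an acetate group. N8 carries a methyl group and is double-bonded to C2. O6 sits on C7, C7 is double-bonded to C4, and C4 is joined to C2. O6 and N8 are the two ends of one chain, and C1 is tied to the oxygen end. As drawn, N8-C1 forms and O6-C1 breaks. In the drawn structures, C2-C4 rises to a double bond and C7-O6 rises to a double bond. C4-C7 drops to a single bond, and N8-C2 drops to a single bond. On the right-hand side, N8 carries C1, the methyl group and C2, and O6 is the oxygen of an aldehyde at C7.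

As drawn, from left to right, this step is a 1,5-shift of an acyl group from oxygen to nitrogen.

From the structures one would expect the lone pair of N8 to add to the carbonyl at C1. The forecaster reasoned that the methyl group and the conjugated chain would leave N8 moderately nucleophilic. The forecaster thought that the oxygen of the acetoxymethyl group would make C1 more reactive than a plain acetate. It expected O6 to leave easily. The forecaster reasoned that the addition would be the demanding part and that the tetrahedral arrangement at C1 would be a shallow plateau. It expected N8-C1 to form well before O6-C1 breaks. It pictured a path in two stages with a central transition state. Addition should come at the start and elimination should come behind it. The forecaster judged the barrier by the addition of a moderate nitrogen nucleophile to an activated ester.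

Now we walk the path, and we need two conventions for it. Barriers are counted from the minimum at the reactant end of the path; unless something else is named they are given in electronic energy, in the gas phase, at B3LYP-D3(BJ)/def2-SVP. Likewise, the charges are IAO charges and the bond orders are of Wiberg's kind, in the IAO basis.

Take C1 with its two neighbours N8 and O6: at 1% of the stretch of the path in which the bonds change the electronic energy at B3LYP-D3(BJ)/def2-SVP in the gas phase is 3.7 kcal/mol above the minimum at the reactant end of the path, with N8-C1 at 2.39 Å (bond order 0.08), O6-C1 at 1.39 Å (0.96).

Where does the transition state lie? The transition state lies at 37% of the stretch of the path in which the bonds change.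

How do the two bonds at C1 stand there? At 37% of the stretch of the path in which the bonds change the electronic energy at B3LYP-D3(BJ)/def2-SVP in the gas phase is 8.8 kcal/mol above the minimum at the reactant end of the path, with N8-C1 at 1.87 Å (bond order 0.45), O6-C1 at 1.52 Å (0.72).

The blind forecast that the transition state would be central does not hold: judged by how far the bond changes have come at the transition state, 35% on average (under 40% early, over 60% late), the transition state is early; the per cent of the stretch says where it lies on the way, which is another measure.

How high is the climb to that saddle point? The calculation gives a barrier of 11.0 kcal/mol in electronic energy above the minimum at the reactant end of the path at ωB97M-V/def2-TZVP//B3LYP-D3(BJ)/def2-SVP in the gas phase. Beside it stands a barrier of 8.8 kcal/mol in electronic energy above the minimum at the reactant end of the path at B3LYP-D3(BJ)/def2-SVP in the gas phase. The blind forecast of 23.0 kcal/mol for the barrier in electronic energy above the minimum at the reactant end of the path at B3LYP-D3(BJ)/def2-SVP in the gas phase came out 14.2 kcal/mol too high.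

And how do the bonds at C1 run along the path as a whole? The blind forecast that the path would run in two stages does not hold: along the path the bonds change in one stage. N8-C1 reaches half of its change at 41% of the stretch of the path in which the bonds change, and O6-C1 reaches half of its change at 51% of that stretch. As to the sequence, the blind forecast that N8-C1 would change before O6-C1 along the path has the numbers leaning for it: they put N8-C1 ahead, though not by enough on every measure for a firm call.

Back at C1, we look at N8 and O6 again: at 100% of the stretch of the path in which the bonds change the electronic energy at B3LYP-D3(BJ)/def2-SVP in the gas phase is 5.5 kcal/mol below the minimum at the reactant end of the path, with N8-C1 at 1.45 Å (bond order 0.95), O6-C1 at 2.45 Å (0.05). The step as a whole comes to a -7.0 kcal/mol reaction energy in electronic energy between the minima at the two ends of the path at B3LYP-D3(BJ)/def2-SVP in the gas phase.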